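Read the groups off the drawing first: `C[C:2]([CH:7]=[CH2:4])=[CH2:3].c1coc(C[CH:5]=[O:9])c1>>C[C:2]1=[CH:7][CH2:4][O:9][C@H:5](Cc2ccco2)[CH2:3]1`. C2 carries a methyl group and is bonded to the methylene end C3. C7 carries one hydrogen and is bonded to the methylene end C4. On the other partner, the carbonyl carbon C5 carries one hydrogen and a methylene link to a furan ring, and O9 is the carbonyl oxygen.

The step drawn here, read from left to right, is a hetero-Diels-Alder reaction of a diene with a heterodienophile.

C3-C5 and C4-O9 form, and the product holds a ring of six atoms. C2-C7 rises to a double bond, while C3-C2, C7-C4 and C5-O9 each drop to a single bond.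

The forecaster reasoned that the carbonyl would be a poor partner for the diene. It judged that the furylmethyl group would give the aldehyde no electronic activation, so it expected the climb of an ordinary unactivated aldehyde. The forecaster reasoned that two pi bonds would become two sigma bonds. It thought the strong carbon-oxygen pi bond would weaken the drive, but it still expected a clearly exothermic ring closure.

Now for the calculation, and first its ground rules: energies are given in electronic energy at ωB97M-V/def2-TZVP//B3LYP-D3(BJ)/def2-SVP in the gas phase and a barrier is counted from the separated molecules, unless something else is named. The endo saddle point stands at a barrier of 22.8 kcal/mol at ωB97M-V/def2-TZVP//B3LYP-D3(BJ)/def2-SVP in the gas phase, in electronic energy, above the separated molecules. The blind forecast of 27.0 kcal/mol for the barrier in electronic energy above the separated molecules at ωB97M-V/def2-TZVP//B3LYP-D3(BJ)/def2-SVP in the gas phase came out 4.2 kcal/mol too high.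

That is one way of quoting the climb, and the same saddle point carries other figures. The first correction brings a barrier of 24.7 kcal/mol at ωB97M-V/def2-TZVP//B3LYP-D3(BJ)/def2-SVP in the gas phase, in electronic energy with zero-point energy, above the separated molecules. Next comes a barrier of 23.9 kcal/mol at ωB97M-V/def2-TZVP//B3LYP-D3(BJ)/def2-SVP in the gas phase, in enthalpy, above the separated molecules. After that stands a barrier of 37.7 kcal/mol at ωB97M-V/def2-TZVP//B3LYP-D3(BJ)/def2-SVP in the gas phase, in free energy (harmonic, 1 atm), above the separated molecules. Handling the low modes differently brings a barrier of 38.6 kcal/mol at ωB97M-V/def2-TZVP//B3LYP-D3(BJ)/def2-SVP in the gas phase, in free energy (low modes after Grimme, 1 atm), above the separated molecules.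

The standard state says at what fixed concentration every dissolved species is taken to be when its free energy is quoted. Changing that choice gives a barrier of 35.8 kcal/mol at ωB97M-V/def2-TZVP//B3LYP-D3(BJ)/def2-SVP in the gas phase, in free energy (harmonic, 1 M), above the separated molecules. The low-mode treatment then has a barrier of 36.7 kcal/mol at ωB97M-V/def2-TZVP//B3LYP-D3(BJ)/def2-SVP in the gas phase, in free energy (low modes after Grimme, 1 M), above the separated molecules.

Every figure so far starts from two molecules apart. They can also meet in a complex at the reactant end of the path, and that gives a second zero. From this second zero the calculation has a barrier of 25.3 kcal/mol at ωB97M-V/def2-TZVP//B3LYP-D3(BJ)/def2-SVP in the gas phase, in electronic energy, above the complex of the two partners. The same zero also carries a barrier of 29.6 kcal/mol at ωB97M-V/def2-TZVP//B3LYP-D3(BJ)/def2-SVP in the gas phase, in free energy (harmonic, 1 atm), above the complex of the two partners.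

Where does the step lead? The path ends with a reaction energy of -26.1 kcal/mol at ωB97M-V/def2-TZVP//B3LYP-D3(BJ)/def2-SVP in the gas phase, in electronic energy, between the minima at the two ends of the path. The geometry method gives a reaction energy of -24.4 kcal/mol at B3LYP-D3(BJ)/def2-SVP in the gas phase, in electronic energy, between the minima at the two ends of the path. The two sides show a reaction energy of -30.1 kcal/mol at ωB97M-V/def2-TZVP//B3LYP-D3(BJ)/def2-SVP in the gas phase, in electronic energy, between the separate, relaxed molecules of the two sides. The blind forecast of -22.0 kcal/mol for the reaction energy in electronic energy between the separate, relaxed molecules of the two sides at ωB97M-V/def2-TZVP//B3LYP-D3(BJ)/def2-SVP in the gas phase came out 8.1 kcal/mol too high.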